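`N[c:4]1[nH][o:5][c:7](=[O:8])[cH:2]1`

Both reactions start from a five-membered ring in which O5 is bonded to C7, the carbon that also carries the exocyclic oxygen O8. C4 bears an amino group, and C2 lies between C4 and C7. The hydrogen member is `N[c:4]1[nH][o:5][c:7](=[O:8])[cH:2]1`, the methyl member `C[c:2]1[c:4](N)[nH][o:5][c:7]1=[O:8]`.

What has to happen? C7-O5 breaks and C4-O5 forms. That closes a three-membered ring at C4 and leaves C2, C7 and O8 as a ketene chain, as in `N[C@:4]1([CH:2]=[C:7]=[O:8])N[O:5]1`. The reacting atoms form a ring of four atoms.

Where does the change sit? The varied group is on C2. This atom takes part in neither the new bond nor the broken one, but it is the direct neighbour of both C4 and C7.

What would one expect from that? The forecaster reasoned that C2 would pass electron density toward C7 as O5 leaves. It thought that C2 would carry some negative charge on the way, and that a methyl group there should be unfavourable. The forecaster argued that the methyl group should also stabilise the starting ring. It judged that a benefit of the alkyl group at the ketene end might offset part of this. The forecaster concluded that the first two effects should prevail.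

How high are the barriers? For what comes next, energies are given in electronic energy at ωB97M-V/def2-TZVP//B3LYP-D3(BJ)/def2-SVP in the gas phase, unless something else is named, and a barrier is counted from the minimum at the reactant end of the path. On the order of the two members, the blind forecast that the hydrogen member would have the lower barrier holds: the barrier in electronic energy above the minimum at the reactant end of the path at ωB97M-V/def2-TZVP//B3LYP-D3(BJ)/def2-SVP in the gas phase for the hydrogen member, 63.9 kcal/mol, is lower than that for the methyl member, 67.0 kcal/mol. From one member to the other, the barrier in electronic energy above the minimum at the reactant end of the path at ωB97M-V/def2-TZVP//B3LYP-D3(BJ)/def2-SVP in the gas phase of the methyl member lies 3.1 kcal/mol above that of the hydrogen member. On the size of the difference, the blind forecast of 1.5 kcal/mol for the gap by which the hydrogen member would lie below the other, both barriers taken in electronic energy above the minimum at the reactant end of the path at ωB97M-V/def2-TZVP//B3LYP-D3(BJ)/def2-SVP in the gas phase, came out 1.6 kcal/mol too small, which counts as a hit.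

How far have the two bonds come at the saddle point? Here by bond order is meant the Wiberg bond order in the IAO basis, at B3LYP-D3(BJ)/def2-SVP. The calculation finds that C7-O5 is further along than C4-O5 at the transition state of the hydrogen member, and that at the transition state of the methyl member, C4-O5 is less advanced than C7-O5. As for the place on the path, the transition state is central in both members.

How long is the breaking bond, the one at the ketene end beside C2? The calculation gives that C7-O5 at the transition state of the hydrogen member, 2.13 Å, is longer than that bond at the transition state of the methyl member, 2.09 Å. For the rest, the two members are about the same in the C4-O5 distance, the mean share of their change in bond order that the two forming and breaking bonds have made and the synchronicity, all at the transition state.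

Where does the step end? By the calculation, the reaction energy in electronic energy between the minima at the two ends of the path at ωB97M-V/def2-TZVP//B3LYP-D3(BJ)/def2-SVP in the gas phase for the methyl member, 48.1 kcal/mol, is higher than that for the hydrogen member, 45.0 kcal/mol.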